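`COC(=O)[C:6]1=[C:5](c2ccccc2)[N:9](C)[C:10](=[O:1])[C:7]1=[O:3]`

Let us start with what the drawing gives us. We have a five-membered ring made of C5, C6, C7, C10 and N9. C6 carries the ester group, C5 carries a phenyl group and N9 carries a methyl group. C7 and C10 are both carbonyl carbons, bonded to each other, with O3 on C7 and O1 on C10. C10 therefore sits between the ring nitrogen and the neighbouring carbonyl carbon. Here is the step we want to think through: `COC(=O)[C:6]1=[C:5](c2ccccc2)[N:9](C)[C:10](=[O:1])[C:7]1=[O:3]>>COC(=O)[C:6](/[C:5](c1ccccc1)=[N:9]/C)=[C:7]=[O:3].[C-:10]#[O+:1]`. As drawn, from left to right, this step is a loss of carbon monoxide from a pyrrole-2,3-dione to an imidoylketene.

Two bonds break, N9-C10 and C10-C7, and C10 leaves the ring with O1 as carbon monoxide. On the drawing, N9-C5 and C6-C7 rise to double bonds, C10-O1 rises to a triple bond and C6-C5 drops to a single bond.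

From the structures one would expect the two breaking bonds to behave differently. The forecaster reasoned that C10-C7 would be the weak link, joining two adjacent carbonyl carbons. It argued that cleavage there would be helped by C7 becoming a ketene carbon. It judged N9-C10 to be an amide bond that would resist stretching. One would then expect C10-C7 to lengthen first and N9-C10 to let go only then. That sequence should give a path in two stages. The forecaster reasoned that the costlier amide rupture would put the transition state centrally on the way. It also inferred a figure for the barrier from the lost amide conjugation.

Now we walk the path, and we fix our terms at the start. The level is B3LYP-D3(BJ)/def2-SVP in the gas phase and the energies are given in electronic energy, unless something else is named; a barrier is counted from the minimum at the reactant end of the path. Bond orders are Wiberg bond orders in the IAO basis and charges are IAO charges.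

Keep your eye on N9-C10 and C10-C7 on the way up. 50% into the stretch of the path in which the bonds change, the electronic energy at B3LYP-D3(BJ)/def2-SVP in the gas phase stands at 45.8 kcal/mol above the minimum at the reactant end of the path; N9-C10 is 2.04 Å long (bond order 0.35), C10-C7 is 2.20 Å long (0.30).

Where does the transition state lie? The transition state lies at 55% of the stretch of the path in which the bonds change. How far have the two breaking bonds gone there? The blind forecast that the transition state would be central does not hold: the two breaking bonds have made 73% of their change in bond order at the transition state, on average: by that measure (under 40% early, over 60% late) it is late; where it lies on the way, in per cent of the stretch, is another measure.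

In the calculation the climb comes out as a barrier of 43.0 kcal/mol in electronic energy above the minimum at the reactant end of the path at ωB97M-V/def2-TZVP//B3LYP-D3(BJ)/def2-SVP in the gas phase. Next to it on the board we write a barrier of 46.0 kcal/mol in electronic energy above the minimum at the reactant end of the path at B3LYP-D3(BJ)/def2-SVP in the gas phase. The blind forecast of 34.0 kcal/mol for the barrier in electronic energy above the minimum at the reactant end of the path at B3LYP-D3(BJ)/def2-SVP in the gas phase lies 12.0 kcal/mol under the calculated value.

Do N9-C10 and C10-C7 change together or one after the other? The blind forecast that C10-C7 would change before N9-C10 along the path stays open: the calculation does not settle it. We mark each bond on the axis of the stretch: N9-C10 is half changed at 36% of the stretch of the path in which the bonds change, and C10-C7 is half changed at 40% of that stretch. On the shape of the path, the blind forecast that the path would run in two stages does not hold: the path has a single stage.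

Beyond the saddle point we return to N9-C10 and C10-C7. 99% into the stretch of the path in which the bonds change, the electronic energy at B3LYP-D3(BJ)/def2-SVP in the gas phase stands at 41.3 kcal/mol above the minimum at the reactant end of the path; N9-C10 is 2.53 Å long (bond order 0.10), C10-C7 is 2.81 Å long (0.03). The point at 99% of that stretch is not the path's end: its energy stands 4.7 kcal/mol above the minimum at the product end of the path. The calculation gives a reaction energy in electronic energy between the minima at the two ends of the path at B3LYP-D3(BJ)/def2-SVP in the gas phase that comes to 36.6 kcal/mol. With the geometries unchanged, a better level, ωB97M-V/def2-TZVP, gives this step a reaction energy of +27.0 kcal/mol.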